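Exam question: in this step, which bonds change, where does the transition state lie, and how high is the barrier?

The reactant end of the path holds the two partners on the left of `CC(=O)OCC(C)(C)[C:9]#[CH:1].C[S:3][OH:7]>>CC(=O)OCC(C)(C)[C:9](=[CH2:1])[S@@:3](C)=[O:7]`. As drawn, from left to right, this step is a syn addition of a sulfenic acid to an alkyne over five centres, giving the vinyl sulfoxide.

Take the alkyne. C9 and C1 are joined by a triple bond. C1 is the terminal carbon and bears one hydrogen. C9 bears a quaternary carbon with two methyl groups and a methylene group, and that methylene group carries the acetate ester through its oxygen.

Now take the sulfenic acid. S3 carries a methyl group and O7, and O7 carries H7, the only hydrogen on oxygen in either partner.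

The drawn product sets the task. C1-H7 forms, C9-S3 forms and O7-H7 breaks, so two bonds form and one breaks. H7 leaves O7 for C1, which then holds two hydrogens as a methylene end. S3 goes onto C9 with O7 and its methyl group still attached, and O7 ends as the sulfoxide oxygen. C1-C9 is drawn triple on the left and double on the right, and S3-O7 goes from single to double. The acetate ester and the two methyl groups stand outside the five reacting centres: C1, C9, S3, O7 and H7.

Bond orders are Wiberg bond orders in the IAO basis. For the path itself, here the level is B3LYP-D3(BJ)/def2-SVP in the gas phase, energies are told in electronic energy and a barrier is measured from the complex of the two partners, save where something else is named. The path runs in one stage.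

Where does the transition state lie? The transition state comes at 51% of the stretch of the path in which the bonds change.

How far have C1-H7, C9-S3 and O7-H7 come at that point? At the transition state the three forming and breaking bonds stand, on average, at 38% of their change in bond order; under 40% counts as early and over 60% as late, so it is early; the per cent of the stretch measures something else, the place on the way.

What are the lengths and bond orders of these three bonds there? At 51% of the stretch of the path in which the bonds change, the electronic energy at B3LYP-D3(BJ)/def2-SVP in the gas phase is 19.5 kcal/mol above the complex of the two partners, with C1-H7 at 1.47 Å (bond order 0.34), C9-S3 at 2.41 Å (0.37), O7-H7 at 1.14 Å (0.54).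

What barrier does that make? The climb comes out as a 19.5 kcal/mol barrier at B3LYP-D3(BJ)/def2-SVP in the gas phase, in electronic energy, above the complex of the two partners. Beside it stands a 22.3 kcal/mol barrier at ωB97M-V/def2-TZVP//B3LYP-D3(BJ)/def2-SVP in the gas phase, in electronic energy, above the complex of the two partners.

Where do H7 and S3 stand on the product side of the transition state? At 97% of the stretch of the path in which the bonds change, the electronic energy at B3LYP-D3(BJ)/def2-SVP in the gas phase is 5.6 kcal/mol below the complex of the two partners, with C1-H7 at 1.10 Å (bond order 0.89), C9-S3 at 2.04 Å (0.74), O7-H7 at 1.96 Å (0.05).

From the point at 97% of that stretch the energy has 6.4 kcal/mol yet to fall to the minimum at the product end of the path. The calculation gives a -12.0 kcal/mol reaction energy at B3LYP-D3(BJ)/def2-SVP in the gas phase, in electronic energy, between the minima at the two ends of the path. Oxidised sulfur needs a larger basis than def2-SVP. B3LYP-D3(BJ)/def2-SVP puts this step's reaction energy too high: on the same geometries ωB97M-V/def2-TZVP gives -19.7 kcal/mol.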